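At the reactant end of the path stands the nitrile imine `C[C:1]#[N+:10][N-:7][C:9](c1ccncc1)=[C:8](C)[CH3:4]`. C1, the nitrile carbon, bears a methyl group and is triply bonded to N10, which carries a formal positive charge. N10 is bonded to N7, which carries a formal negative charge. N7 is joined to C9, and C9 bears a pyridine ring and is double-bonded to C8. C8 carries two methyl groups; one of them is built on C4, and H4 is one of the three hydrogens of C4. A chain of six atoms, C4, C8, C9, N7, N10 and C1, links the carbon that holds H4 to the nitrile carbon. The step as drawn is `C[C:1]#[N+:10][N-:7][C:9](c1ccncc1)=[C:8](C)[CH3:4]>>C/[CH:1]=[N:10]/[N:7]=[C:9](/c1ccncc1)[C:8](C)=[CH2:4]`. As drawn, from left to right, this step is a [1,6] shift of hydrogen from a methyl group, cis to the dipole on the far carbon of the vinyl group, to the nitrile carbon of an N-vinyl nitrile imine, giving an azine. This shift is one of two rival steps of this nitrile imine, and this calculation does not show it to beat the other, ring closure to a 4H-pyrazole.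

Throughout, bond orders are Wiberg bond orders in the IAO basis. In the drawing, H4-C4 breaks and H4-C1 forms. The chain between them is rewritten in the same step: C4-C8 rises to a double bond, C9-N7 rises to a double bond and C8-C9 drops to a single bond. N10-C1, a triple bond in the reactant, is drawn as a double bond in the product. C1 there holds the former H4, its methyl group and N10, and C8 holds its remaining methyl group and C4 as a methylene end.

Unless the sentence names something else, read every energy as electronic energy at B3LYP-D3(BJ)/def2-SVP in the gas phase and every barrier as measured from the minimum at the reactant end of the path. How long are H4-C1 and H4-C4 on the climb, and what energy goes with them? 24% of the way along the stretch of the path in which the bonds change, the electronic energy at B3LYP-D3(BJ)/def2-SVP in the gas phase lies 12.4 kcal/mol above the minimum at the reactant end of the path; H4-C1 measures 1.77 Å (bond order 0.11), H4-C4 measures 1.13 Å (0.83). Where does the transition state lie? The transition state comes at 50% of the stretch of the path in which the bonds change. How high is it? The calculation gives an 18.1 kcal/mol barrier at B3LYP-D3(BJ)/def2-SVP in the gas phase, in electronic energy, above the minimum at the reactant end of the path. Beside it stands a 21.6 kcal/mol barrier at ωB97M-V/def2-TZVP//B3LYP-D3(BJ)/def2-SVP in the gas phase, in electronic energy, above the minimum at the reactant end of the path. How far have the bond changes come there? Judged by how far the bond changes have come at the transition state, 44% on average (under 40% early, over 60% late), the transition state is central; the per cent of the stretch says where it lies on the way, which is another measure. The path has a single stage.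

How long are H4-C1 and H4-C4 on the product side of the transition state, and what energy goes with them? 97% of the way along the stretch of the path in which the bonds change, the electronic energy at B3LYP-D3(BJ)/def2-SVP in the gas phase lies 1.5 kcal/mol above the minimum at the reactant end of the path; H4-C1 measures 1.10 Å (bond order 0.87), H4-C4 measures 2.01 Å (0.04). The point at 97% of that stretch is not the path's end: its energy stands 26.4 kcal/mol above the minimum at the product end of the path. For the step, the calculation arrives at a reaction energy of -24.9 kcal/mol at B3LYP-D3(BJ)/def2-SVP in the gas phase, in electronic energy, between the minima at the two ends of the path.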